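Start with what is drawn. In `C[C:1]([O:5][C@@H:3](Cl)[CH:8]=[CH2:6])=[CH2:4]` the oxygen O5 links two alkene units. On one side it is bonded to C1, which carries a methyl group and is doubly bonded to the methylene end C4. On the other side it is bonded to C3, which carries a chlorine and a vinyl group made of C8 and the methylene end C6. The product `C[C:1](=[O:5])[CH2:4][CH2:6]/[CH:8]=[CH:3]/Cl` is a methyl ketone with a chloroalkene at the other end of the chain.

Comparing the two drawings gives the bookkeeping. C4-C6 forms and O5-C3 breaks. C1-O5 rises to a double bond, which is the new ketone, and C3-C8 rises to a double bond, which is the chloroalkene. C4-C1 drops to a single bond, and C8-C6 drops to a single bond. The reacting atoms form a ring of six atoms at the transition state, and the located saddle point has a boat shape.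

How high is the climb to that saddle point? And which number does one mean by the barrier, when several kinds of energy can be quoted for the same structure? One convention comes before any value: what follows is electronic energy at ωB97M-V/def2-TZVP on geometries from B3LYP-D3(BJ)/def2-SVP in the gas phase wherever nothing else is named, with each barrier counted from the reactant at its lowest located minimum.

On that footing the calculation finds a barrier in electronic energy above the reactant at its lowest located minimum at ωB97M-V/def2-TZVP//B3LYP-D3(BJ)/def2-SVP in the gas phase that comes to 38.2 kcal/mol. With zero-point energy added, the result is a barrier in electronic energy with zero-point energy above the reactant at its lowest located minimum at ωB97M-V/def2-TZVP//B3LYP-D3(BJ)/def2-SVP in the gas phase that comes to 36.6 kcal/mol.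

The enthalpy of activation is the heat content of the transition state minus that of the reactant, thermal energy included. For this rearrangement, going from electronic energy to enthalpy at B3LYP-D3(BJ)/def2-SVP in the gas phase lowers the barrier, counted from the reactant at its lowest located minimum, by 1.9 kcal/mol.

What does the free energy look like? In the harmonic treatment, going from electronic energy to free energy (harmonic, 1 atm) at B3LYP-D3(BJ)/def2-SVP in the gas phase lowers the barrier, counted from the reactant at its lowest located minimum, by 1.1 kcal/mol. Does the handling of the soft vibrations matter? With the low modes treated after Grimme, the computed value is a barrier in free energy (low modes after Grimme, 1 atm) above the reactant at its lowest located minimum at ωB97M-V/def2-TZVP//B3LYP-D3(BJ)/def2-SVP in the gas phase that comes to 37.0 kcal/mol.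

The remaining choice is the standard state, and the harmonic number quoted that way is a barrier in free energy (harmonic, 1 M) above the reactant at its lowest located minimum at ωB97M-V/def2-TZVP//B3LYP-D3(BJ)/def2-SVP in the gas phase that comes to 37.1 kcal/mol.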